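The bonds to be made and broken are read from the labelled reaction, `C[S@:1]([CH2:8][CH3:2])=[N:5]S(=O)(=O)CC#N>>[CH2:2]=[CH2:8].C[S:1][NH:5]S(=O)(=O)CC#N`: H2-N5 forms, and H2-C2 and C8-S1 break. As drawn, from left to right, this step is a syn elimination of a sulfilimine over five centres, the nitrogen taking the beta hydrogen, giving an alkene and a sulfenamide. In the reactant, S1 is drawn as a stereocentre with three bonded partners: an unlabelled methyl group, the methylene carbon C8 of an ethyl group, and N5, joined through a double bond. C2 is the terminal carbon of that ethyl group and bears H2 among its three hydrogens. N5 carries a sulfonyl group, whose sulfur holds two oxygens and a cyanomethyl group. H2 passes from C2 to N5. With C8-S1 broken, C8 and C2 leave as ethene, and C2-C8 rises to a double bond. In the second product, S1 holds the methyl group and N5, and the sulfur-nitrogen link is drawn single. N5 there bears the former H2 and the sulfonyl group. S1 now has two bonded partners and carries no stereo mark. No atom on either side of the reaction is drawn with a formal charge. A solvent model enters by single points alone, on the geometries optimised in the gas phase; the zero of every barrier is the reactant at its lowest located minimum; barriers are told in electronic energy, at B3LYP-D3(BJ)/def2-SVP. From the gas phase to a conductor-like polarizable continuum model of toluene this step's barrier goes from 23.7 kcal/mol to 25.5 kcal/mol: the change of medium shifts the barrier by +1.8 kcal/mol. With 75 steps of this class counted, this change of medium moves the barrier by +1.7 kcal/mol in the median; +0.7 kcal/mol to +2.5 kcal/mol covers eight of ten steps; this step, itself counted, lies within that span. Turning to a further step of this class, the class's rule gives that step's barrier in the conductor-like model of toluene as the one in the gas phase plus 1.7 kcal/mol; the margin that goes with the estimate is 1.0 kcal/mol (so far does the span reach from its median); the margin speaks of the shift alone and leaves open whether the continuum model is right; at 1.0 kcal/mol the margin is over half of the median's 1.7 kcal/mol: the rule says which way the barrier shifts rather than how far. On the present step 23.7 kcal/mol plus 1.7 kcal/mol comes out at 25.4 kcal/mol; the barrier computed in the conductor-like model of toluene is 25.5 kcal/mol; the gap, 0.1 kcal/mol, lies inside the margin; had nothing been added, 1.8 kcal/mol would lie between the two. This step's gas-phase barrier is better taken from ωB97M-V/def2-TZVP, which on the same geometries gives 35.8 kcal/mol.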